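`COC(=O)[C:8](C#N)=[N+:5]=[N-:7].COC(=O)[CH:4]=[CH2:6]`

Two bonds form in this step: C8-C6 and N7-C4. Of the drawn double bonds, C8-N5 drops to a single bond and C6-C4 drops to a single bond. In `COC(=O)[C:8](C#N)=[N+:5]=[N-:7]`, C8 carries an ester group and a cyano group and is joined to N5, with N7 at the end of the chain. In `[CH2:6]=[CH:4]C(=O)OC`, C4 carries an ester group and C6 is the methylene end. The drawn product `COC(=O)[C@H:4]1[CH2:6][C@@:8](C#N)(C(=O)OC)[N:5]=[N:7]1` is a ring of five atoms: C8, N5, N7, C4 and C6.

The step drawn here, read from left to right, is a 1,3-dipolar cycloaddition of a diazo compound to an alkene.

At the saddle point, the reacting atoms C8, N5, N7, C4 and C6 form a ring. That saddle point and the minima on both sides were optimised at B3LYP-D3(BJ)/def2-SVP, and each of the other levels is a single point on those geometries. What does each of those levels do to the barrier of this one step? Where does each then place the barrier, and what reaction energy does it give? Throughout, energies are given in electronic energy at B3LYP-D3(BJ)/def2-SVP in the gas phase, unless something else is named, and a barrier is counted from the separated molecules.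

The shifts come ahead of the barriers themselves. The next three single points are taken in order of their names, and the opening pair shares a functional with the third, each with a basis set of its own. For the first of them, going from B3LYP-D3(BJ)/def2-SVP to M06-2X/6-31G(d)//B3LYP-D3(BJ)/def2-SVP, in electronic energy in the gas phase, raises the barrier, counted from the separated molecules, by 2.8 kcal/mol. For the second, going from B3LYP-D3(BJ)/def2-SVP to M06-2X/6-311+G(d,p)//B3LYP-D3(BJ)/def2-SVP, in electronic energy in the gas phase, raises the barrier, counted from the separated molecules, by 4.8 kcal/mol. For the third, going from B3LYP-D3(BJ)/def2-SVP to M06-2X/def2-TZVP//B3LYP-D3(BJ)/def2-SVP, in electronic energy in the gas phase, raises the barrier, counted from the separated molecules, by 7.9 kcal/mol. The remaining single point keeps the basis set of the third and carries another functional. There, going from B3LYP-D3(BJ)/def2-SVP to ωB97M-V/def2-TZVP//B3LYP-D3(BJ)/def2-SVP, in electronic energy in the gas phase, raises the barrier, counted from the separated molecules, by 5.8 kcal/mol.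

Now the barriers, in the same order, beginning with the level of the geometry. The saddle point stands at a barrier of 11.0 kcal/mol in electronic energy above the separated molecules at B3LYP-D3(BJ)/def2-SVP in the gas phase. The first single point returns a barrier of 13.8 kcal/mol in electronic energy above the separated molecules at M06-2X/6-31G(d)//B3LYP-D3(BJ)/def2-SVP in the gas phase. The second has a barrier of 15.8 kcal/mol in electronic energy above the separated molecules at M06-2X/6-311+G(d,p)//B3LYP-D3(BJ)/def2-SVP in the gas phase. With the third, the calculation arrives at a barrier of 18.9 kcal/mol in electronic energy above the separated molecules at M06-2X/def2-TZVP//B3LYP-D3(BJ)/def2-SVP in the gas phase. The remaining single point returns a barrier of 16.8 kcal/mol in electronic energy above the separated molecules at ωB97M-V/def2-TZVP//B3LYP-D3(BJ)/def2-SVP in the gas phase.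

The two ends of the step remain, with the two reactants on one side and the ring on the other. The level of the geometry has a reaction energy of -20.2 kcal/mol in electronic energy between the separate, relaxed molecules of the two sides at B3LYP-D3(BJ)/def2-SVP in the gas phase. The first single point returns a reaction energy of -28.4 kcal/mol in electronic energy between the separate, relaxed molecules of the two sides at M06-2X/6-31G(d)//B3LYP-D3(BJ)/def2-SVP in the gas phase. The second has a reaction energy of -24.8 kcal/mol in electronic energy between the separate, relaxed molecules of the two sides at M06-2X/6-311+G(d,p)//B3LYP-D3(BJ)/def2-SVP in the gas phase. With the third, the calculation arrives at a reaction energy of -21.5 kcal/mol in electronic energy between the separate, relaxed molecules of the two sides at M06-2X/def2-TZVP//B3LYP-D3(BJ)/def2-SVP in the gas phase. The remaining single point returns a reaction energy of -26.1 kcal/mol in electronic energy between the separate, relaxed molecules of the two sides at ωB97M-V/def2-TZVP//B3LYP-D3(BJ)/def2-SVP in the gas phase.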